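Two reactions share one alkyne and differ in one group. The aryl case is drawn as `Clc1ccc(/[CH:2]=[S+:6]/[O-:4])cc1.C1CC1[C:3]#[CH:8]>>Clc1ccc([C@@H:2]2[S:6][O:4][CH:8]=[C:3]2C2CC2)cc1`. The other case replaces the 4-chlorophenyl ring with an isopropyl group: `CC(C)/[CH:2]=[S+:6]/[O-:4].C1CC1[C:3]#[CH:8]>>CC(C)[C@H:2]1[S:6][O:4][CH:8]=[C:3]1C1CC1`. In both, C2 carries the varied group and one hydrogen and is doubly bonded to S6. S6 bears the formal positive charge and O4 the formal negative one. On the alkyne, C3 carries a cyclopropyl group and C8 a hydrogen.

Which bonds must change? C2-C3 forms and O4-C8 forms. C2-S6 drops to a single bond, and the triple bond C3-C8 becomes a double bond. The product ring has five atoms: C2, S6, O4, C8 and C3. The varied group therefore sits directly on an atom that gains a bond, and the cyclopropyl group sits on the atom at the other end of that new bond.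

What should the group on C2 do to the barrier? The forecaster reasoned that the cyclopropyl group would make the alkyne a mild donor. It expected the filled alkyne orbital to interact mainly with the empty orbital of the other molecule. The forecaster thought the 4-chlorophenyl ring would extend the pi system and lower that empty orbital. It expected the isopropyl group to push the orbitals up. The forecaster judged that this orbital gain should outweigh the cost of disturbing the conjugation of the aryl reactant. The forecaster concluded that the 4-chlorophenyl member would have the lower barrier and named a size for the gap.

The level is ωB97M-V/def2-TZVP//B3LYP-D3(BJ)/def2-SVP in the gas phase and the energies are given in electronic energy, unless something else is named; a barrier is counted from the separated molecules. The blind forecast that the 4-chlorophenyl member would have the lower barrier holds: the barrier in electronic energy above the separated molecules at ωB97M-V/def2-TZVP//B3LYP-D3(BJ)/def2-SVP in the gas phase for the 4-chlorophenyl member, 20.0 kcal/mol, is lower than that for the isopropyl member, 23.4 kcal/mol. The size of the gap: the blind forecast of 2.0 kcal/mol for the gap by which the 4-chlorophenyl member would lie below the other, both barriers taken in electronic energy above the separated molecules at ωB97M-V/def2-TZVP//B3LYP-D3(BJ)/def2-SVP in the gas phase, came out 1.4 kcal/mol too small, which counts as a hit. Set side by side, the barrier in electronic energy above the separated molecules at ωB97M-V/def2-TZVP//B3LYP-D3(BJ)/def2-SVP in the gas phase of the 4-chlorophenyl member lies 3.4 kcal/mol below that of the isopropyl member.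

What do the two transition states look like? Bond orders are Wiberg bond orders in the IAO basis and charges are IAO charges, at B3LYP-D3(BJ)/def2-SVP. The bond to ask about is C2-C3, on the atom with the varied group, and its partner is O4-C8. C2-C3 and O4-C8 are about equally far along at the transition state of the 4-chlorophenyl member, and C2-C3 and O4-C8 are about equally far along at the transition state of the isopropyl member.

How do the remaining features of the two saddle points compare? The two members are about the same in the mean share of their change in bond order that the two forming bonds have made, the charge on C2, the charge on O4, the charge on C3 and the charge on C8, all at the transition state. The transition state is early in both members.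

How evenly do the bonds change? The aryl case shows a synchronicity of 0.99 at the transition state of the 4-chlorophenyl member, and the other case shows a synchronicity of 0.94 at the transition state of the isopropyl member.

Where does the step end? The reaction energy in electronic energy between the separate, relaxed molecules of the two sides at ωB97M-V/def2-TZVP//B3LYP-D3(BJ)/def2-SVP in the gas phase for the isopropyl member, -51.8 kcal/mol, and that for the 4-chlorophenyl member, -51.6 kcal/mol, are about the same.

How far does the effect hang on the level? The barrier in electronic energy above the separated molecules at B3LYP-D3(BJ)/def2-SVP in the gas phase for the isopropyl member, 12.7 kcal/mol, is higher than that for the 4-chlorophenyl member, 10.1 kcal/mol.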